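The reactant of `C=C/[CH:4]=[C:2](c1cccc([N+](=O)[O-])c1)\[CH:1]=[CH:8]/[CH3:9]>>C=C[CH2:4]/[C:2](c1cccc([N+](=O)[O-])c1)=[CH:1]\[CH:8]=[CH2:9]` has a methyl group at C9, and C9 is bonded to C8. C8 is doubly bonded to C1, and C1 is singly bonded to C2. C2 carries a phenyl ring with a nitro group in the meta position, and it is doubly bonded to C4, which bears a vinyl group. The atom H9 sits on C9 in the reactant and on C4 in the product. The bond H9-C9 breaks and the new bond H9-C4 forms. C9-C8 and C1-C2 rise to double bonds, while C8-C1 and C2-C4 drop to single bonds.

As drawn, from left to right, this step is a [1,5]-sigmatropic hydrogen shift.

How high is the saddle point of this shift, and does one number describe it? What becomes of its height in another kind of energy, and from which point is it counted?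

Throughout, energies are given in electronic energy at ωB97M-V/def2-TZVP//B3LYP-D3(BJ)/def2-SVP in the gas phase, unless something else is named, and a barrier is counted from the reactant at its lowest located minimum. On that footing the shift has a 40.6 kcal/mol barrier in electronic energy above the reactant at its lowest located minimum at ωB97M-V/def2-TZVP//B3LYP-D3(BJ)/def2-SVP in the gas phase.

Zero-point energy is the first term to enter, and with it the saddle point stands at a 37.6 kcal/mol barrier in electronic energy with zero-point energy above the reactant at its lowest located minimum at ωB97M-V/def2-TZVP//B3LYP-D3(BJ)/def2-SVP in the gas phase. Enthalpy is the next kind of energy, and the shift then carries a 36.9 kcal/mol barrier in enthalpy above the reactant at its lowest located minimum at ωB97M-V/def2-TZVP//B3LYP-D3(BJ)/def2-SVP in the gas phase.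

The activation term that rate theory connects to the rate constant comes next: it is the thermal work of taking the reactant to the transition state at constant temperature and pressure. For this step the calculation has a 38.5 kcal/mol barrier in free energy (harmonic, 1 atm) above the reactant at its lowest located minimum at ωB97M-V/def2-TZVP//B3LYP-D3(BJ)/def2-SVP in the gas phase. Going from electronic energy to free energy (harmonic, 1 atm) at B3LYP-D3(BJ)/def2-SVP in the gas phase lowers the barrier, counted from the reactant at its lowest located minimum, by 2.1 kcal/mol.

The treatment of low modes is the next choice, and with it the saddle point stands at a 38.3 kcal/mol barrier in free energy (low modes after Grimme, 1 atm) above the reactant at its lowest located minimum at ωB97M-V/def2-TZVP//B3LYP-D3(BJ)/def2-SVP in the gas phase. Going from electronic energy to free energy (low modes after Grimme, 1 atm) at B3LYP-D3(BJ)/def2-SVP in the gas phase lowers the barrier, counted from the reactant at its lowest located minimum, by 2.3 kcal/mol.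

The standard state is the last choice. The other standard state yields a 38.5 kcal/mol barrier in free energy (harmonic, 1 M) above the reactant at its lowest located minimum at ωB97M-V/def2-TZVP//B3LYP-D3(BJ)/def2-SVP in the gas phase. With the low-mode treatment it yields a 38.3 kcal/mol barrier in free energy (low modes after Grimme, 1 M) above the reactant at its lowest located minimum at ωB97M-V/def2-TZVP//B3LYP-D3(BJ)/def2-SVP in the gas phase.

From where is the count made? Every barrier so far has started from the reactant at its lowest located minimum. The path itself begins at a minimum of its own, at its reactant end, and that point is a second zero. In electronic energy, the count from that end of the path comes out as a 36.9 kcal/mol barrier in electronic energy above the minimum at the reactant end of the path at ωB97M-V/def2-TZVP//B3LYP-D3(BJ)/def2-SVP in the gas phase.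

Where does the step lead?

The path closes on a reaction energy of 3.0 kcal/mol in electronic energy between the minima at the two ends of the path at B3LYP-D3(BJ)/def2-SVP in the gas phase.

The step shows a reaction energy of 1.5 kcal/mol in electronic energy between the minima at the two ends of the path at ωB97M-V/def2-TZVP//B3LYP-D3(BJ)/def2-SVP in the gas phase.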